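The bond to be made in `N#C[C@H:1]1C[C@H]2C[N:3]21>>N#C[C-:1]1C[C@H]2C[NH+:3]21` is N3-H1, and the bond to be broken is C1-H1. In this step a hydrogen-nitrogen bond forms and a carbon-hydrogen bond breaks; the steps of its class, steps that start from one molecule, taken from two public data sets and computed anew, all share this pattern of bonds between the same elements. The sorting looks at the changing bonds and at which of them share an atom, at nothing beyond in the molecule; the members hold up to 9 non-hydrogen atoms.

The reactant is a neutral bicycle of five ring atoms, and its one substituent is a cyano group. Its ring nitrogen, N3, carries no hydrogen and is bonded to three carbons: C1, a methylene carbon and a methine carbon. N3 and the methine carbon are the two atoms shared by the rings. One ring is three-membered and holds N3, the methine carbon and that methylene carbon. The other is four-membered and holds N3, C1, a second methylene carbon and the methine carbon. C1 is a stereocentre as drawn, with four different partners: H1, the cyano group, N3 and the second methylene carbon. The two reacting atoms are direct neighbours, joined by a ring bond. In the product, N3 bears the former H1 and a formal positive charge, while C1 bears a formal negative charge and no hydrogen, and is drawn with no stereo mark. The two formal charges stand on adjacent atoms, and the product is neutral overall.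

Counted from the minimum at the reactant end of the path: electronic energies, gas phase, geometries from B3LYP-D3(BJ)/def2-SVP throughout. +0.3 kcal/mol: by so much this step's barrier moves from M06-2X/def2-TZVP, 77.5 kcal/mol, to ωB97M-V/def2-TZVP, 77.8 kcal/mol. For that change the class's median is -1.2 kcal/mol over 223 steps computed alike; eight of ten lie between -2.5 kcal/mol and 0.0 kcal/mol; this step lies over the upper end of that span. Here the allowance outweighs the class's median move, -1.2 kcal/mol; what carries over to a next step computed alike is the barrier at M06-2X/def2-TZVP plus the class's median, with an allowance of 1.3 kcal/mol, as an estimate of the barrier at ωB97M-V/def2-TZVP: in the class itself that held for eight of ten or more of the steps. Two distances for this step: 0.3 kcal/mol between its barriers at M06-2X/def2-TZVP and at ωB97M-V/def2-TZVP as they stand, 1.5 kcal/mol once the median is added (76.3 kcal/mol): the latter is outside the allowance; here the barrier at M06-2X/def2-TZVP taken as it is lies nearer than the sum. This step is itself among the 223 steps counted.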